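What can be read off the drawings before anything is computed? Both reactants, `O=[S:8]1(=O)[CH2:5][C:9](OC(F)(F)F)=[C:2](C(F)(F)F)[CH2:3]1` and `O=[S:8]1(=O)[CH2:5][C:9](c2ccccc2Cl)=[C:2](C(F)(F)F)[CH2:3]1`, are five-membered rings in which S8 carries two oxygens and is bonded to the methylene carbons C3 and C5. C2 and C9 are joined by the ring double bond. C2 bears a trifluoromethyl group, and C9 bears the group that changes: trifluoromethoxy in one member, 2-chlorophenyl in the other. C9 is bonded to C5, so the varied group stands next to a carbon that loses its sulfur. Two bonds break, C5-S8 and C3-S8, and sulfur dioxide leaves. C5-C9 rises to a double bond, C9-C2 drops to a single bond, C2-C3 rises to a double bond, and a diene remains.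

What should the change of group do? The forecaster pictured the 2-chlorophenyl group pressed against the trifluoromethyl group in the reactant ring. It expected the aryl ring to twist away as the ring opened, and it expected some conjugation with the forming C5-C9 double bond to remain. The forecaster reasoned that the trifluoromethoxy group would have little to release, and that its oxygen would be a poor donor to the forming diene. The forecaster argued that its pull on electrons would make the carbon-sulfur bonds harder to loosen. The forecaster concluded that the 2-chlorophenyl member would have the lower barrier, and that the group on C9 would influence this extrusion only weakly.

What follows is electronic energy at ωB97M-V/def2-TZVP on geometries from B3LYP-D3(BJ)/def2-SVP in the gas phase wherever nothing else is named, with each barrier counted from the reactant at its lowest located minimum. The blind forecast that the 2-chlorophenyl member would have the lower barrier does not hold: the barrier in electronic energy above the reactant at its lowest located minimum at ωB97M-V/def2-TZVP//B3LYP-D3(BJ)/def2-SVP in the gas phase for the trifluoromethoxy member, 33.2 kcal/mol, is lower than that for the 2-chlorophenyl member, 34.5 kcal/mol. As for the size of the difference, the blind forecast of 1.5 kcal/mol for the gap by which the 2-chlorophenyl member would lie below the other, both barriers taken in electronic energy above the reactant at its lowest located minimum at ωB97M-V/def2-TZVP//B3LYP-D3(BJ)/def2-SVP in the gas phase, came out 2.8 kcal/mol too large. In the calculation, the barrier in electronic energy above the reactant at its lowest located minimum at ωB97M-V/def2-TZVP//B3LYP-D3(BJ)/def2-SVP in the gas phase of the 2-chlorophenyl member lies 1.3 kcal/mol above that of the trifluoromethoxy member.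

A barrier by itself leaves open what happens at the saddle point. What has to be known there is how far each bond has stretched and where the charge sits. Bond orders are Wiberg bond orders in the IAO basis and charges are IAO charges, at B3LYP-D3(BJ)/def2-SVP. The varied group stands next to C5. The bond to ask about next is C5-S8. C5-S8 at the transition state of the trifluoromethoxy member, 2.29 Å, is longer than that bond at the transition state of the 2-chlorophenyl member, 2.23 Å. What of the bond on the side of the trifluoromethyl group? C3-S8 at the transition state of the 2-chlorophenyl member, 2.39 Å, is longer than that bond at the transition state of the trifluoromethoxy member, 2.35 Å.

Does each ring let go of its sulfur evenly? C5-S8 at the transition state of the trifluoromethoxy member, 2.29 Å, is shorter than C3-S8, 2.35 Å. By the computed progress of the bonds, C3-S8 and C5-S8 are about equally far along at the transition state of the trifluoromethoxy member. For the other member, C5-S8 at the transition state of the 2-chlorophenyl member, 2.23 Å, is shorter than C3-S8, 2.39 Å. Where along the path do the saddle points stand? The transition state is central in both members.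

How does the charge sit at the atom next to the varied group? The charge on C5 at the transition state of the trifluoromethoxy member, -0.36 e, is more negative than that at the transition state of the 2-chlorophenyl member, -0.33 e, while the two members are about the same in the charge on C3 and the charge on S8, all at the transition state. Where does each step end? The reaction energy in electronic energy between the separate, relaxed molecules of the two sides at ωB97M-V/def2-TZVP//B3LYP-D3(BJ)/def2-SVP in the gas phase for the 2-chlorophenyl member, 17.0 kcal/mol, is higher than that for the trifluoromethoxy member, 12.8 kcal/mol. One check remains on the barriers, and there the barrier in electronic energy above the reactant at its lowest located minimum at B3LYP-D3(BJ)/def2-SVP in the gas phase for the trifluoromethoxy member, 19.6 kcal/mol, and that for the 2-chlorophenyl member, 20.5 kcal/mol, are about the same.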